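A forecaster was shown the structures, the bonds that change, the level, the medium and what was asked; no number of the calculation was in view. The step as drawn is `c1c(Br)ccc(C(/C(=C\[c:5]2[cH:6][c:10](c(cc2)Br)[O:2][C:7](C)([CH:8]=[CH2:9])C)S(=O)(=O)c2ccc(cc2)Br)=O)c1>>O=C(c1ccc(Br)cc1)/C(=C\[C:5]1=CC=C(Br)[C:10]([C@@H:6]1[CH2:9][CH:8]=[C:7](C)C)=[O:2])S(=O)(=O)c1ccc(Br)cc1`. In the reactant, C7 carries two methyl groups, O2 and the vinyl carbons C8 and C9. O2 links C7 to the ring carbon C10. C6 is the ring carbon between C10 and C5, and C5 carries the side chain with the sulfone and the ketone. The C9-C6 bond forms and the C7-O2 bond breaks. In the product, C10 carries O2 as a carbonyl oxygen, C7 and C8 share a double bond, and the C8-C9 double bond has become a single bond. The drawing shows the Claisen rearrangement of an allyl aryl ether.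

What is the barrier, and how long are the two changing bonds at the saddle point? The forecaster reasoned that the parent allyl aryl ether would pay for the loss of the ring's benzene-type stabilisation. The forecaster judged that the two methyl groups on C7 would matter most. They should weaken the C7-O2 bond and stabilise allyl cation-like character at that tertiary centre. That should lower the barrier relative to the parent ether. The bromine and the accepting vinyl group should help the oxygen-bearing fragment take on phenoxide-like charge, and that should add a further small lowering. The forecaster argued that the substituent flanking C6 and the two methyl groups would offset part of the gain. The forecaster pictured a dissociative transition state. The forecaster expected the C7-O2 bond to be stretched beyond the unsubstituted allyl case because the tertiary terminus would be stabilised. The forecaster reasoned that bond breaking would dominate the transition state, so the forming C9-C6 bond should be long as well.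

The neural network potential OrbMol v2 supplied energies and structures. Throughout, counting starts at the minimum on the reactant side, in gas-phase electronic energy, where nothing else is named. For the climb to the saddle point, the calculation yields a barrier of 32.8 kcal/mol. The blind forecast of 29.0 kcal/mol for the barrier came out 3.8 kcal/mol too low. The step as a whole comes with a reaction energy of 8.6 kcal/mol from the first minimum to the last. The path was traced from one starting conformer.

Next come the bonds. The Wiberg bond orders come from GFN2-xTB. The two bonds drawn as changing show a C9-C6 bond order of 0.32 at the saddle point and a C7-O2 bond order of 0.22. Around the ring and its oxygen stand a C10-C6 bond order of 1.19, a C6-C5 bond order of 1.24 and an O2-C10 bond order of 1.48. The allyl unit has a C8-C7 bond order of 1.41 and a C9-C8 bond order of 1.49.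

Now the lengths. The ether linkage appears as C7-O2 at 1.45 Å at the path's reactant end. Beside it stands C7-O2 at 2.19 Å at the saddle. The forecast of 2.40 Å for C7-O2 lay 0.21 Å too long. The new carbon-carbon bond appears as C9-C6 at 1.57 Å at the product end of the path. The computed saddle point shows a C9-C6 separation of 2.19 Å in the transition structure. The forecast of 2.50 Å for C9-C6 ended up 0.31 Å too long. The potential was trained to match ωB97M-V/def2-TZVPD. To match DFT on similar steps, the energy of the saddle point was lowered by three tenths of a kcal/mol.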